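Student: What happens to the four-membered ring in this step, and what becomes of its barrier?

Tutor: Start from the drawing, `O=C1C[CH2:3][C@@H:9]1[OH:2]>>O=C(C[CH3:3])[CH:9]=[O:2]`. The reactant is a cyclobutanone, a ring of four carbons with one ketone group. C9, the ring carbon next to the ketone carbon, bears a hydroxyl group, made up of O2 and H2, and one hydrogen of its own. C3 is a ring methylene bonded to C9, and a further methylene links C3 to the ketone carbon. The bonds that change in this step: a carbon-hydrogen bond forms, a carbon-carbon bond breaks, a hydrogen-oxygen bond breaks and a carbon-oxygen single bond becomes a double bond; the members of its class, steps that start from one molecule, drawn from two public data sets and recomputed here, share this pattern. The class takes in which changing bonds share an atom and leaves out all else in a structure; in size the members go up to 10 non-hydrogen atoms. Now follow the named atoms. H2 passes from oxygen to carbon: O2-H2 breaks and C3-H2 forms. C9-C3 breaks, and this is the bond that opens the ring. O2-C9 rises to a double bond. At the saddle point C3, C9, O2 and H2 form a ring of four atoms. The product, `[CH3:3]CC(=O)[CH:9]=[O:2]`, is an open chain with a new aldehyde group beside the ketone: C9 is the aldehyde carbon, double-bonded to O2 and still bearing its own hydrogen, and C3 now bears three hydrogens as the methyl end of the chain. Both barriers count from the minimum at the reactant end of the path, at B3LYP-D3(BJ)/def2-SVP in the gas phase, with geometries and harmonic frequencies of that level; in this class one molecule passes through the saddle point. A barrier with zero-point energy is the electronic barrier plus the change in the energy that vibrations retain at absolute zero. In electronic energy the barrier is 79.6 kcal/mol, with zero-point energy 74.9 kcal/mol: this step's correction comes to -4.7 kcal/mol. Four in five of 191 counted steps of the class show a correction from -5.7 kcal/mol to -3.9 kcal/mol, median -4.9 kcal/mol; this step's correction lies inside that range. The rule to carry over: electronic barrier less 4.9 kcal/mol gives the barrier with zero-point energy, within 1.0 kcal/mol for at least four in five counted steps. Checked on this step itself: 74.7 kcal/mol from the rule, 74.9 kcal/mol from the calculation, a distance of 0.2 kcal/mol, inside the margin.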